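`CC[C@@H:4](CC(C)C)[C:8](=O)[CH:7]=[N+:2]=[N-:9]>>CC[C@@H:4](CC(C)C)[CH:7]=[C:8]=O.[N:2]#[N:9]`

`CC[C@@H:4](C(F)(F)F)[C:8](=O)[CH:7]=[N+:2]=[N-:9]>>CC[C@@H:4](C(F)(F)F)[CH:7]=[C:8]=O.[N:2]#[N:9]`

Each of the two reactions drawn here, read from left to right, is a Wolff rearrangement.

Both reactions start from the same reacting unit, an alpha-diazo ketone. C8 is the carbonyl carbon: it carries the oxygen and is bonded to C4 on one side and to C7 on the other. C7 bears one hydrogen and the diazo group, in which N2 carries the formal positive charge and N9 the formal negative charge. In the isobutyl member and the trifluoromethyl member alike, C4-C7 forms, while C4-C8 and C7-N2 break. C8-C7 rises to a double bond, and N2-N9 ends as the triple bond of dinitrogen. In both members C4 also carries an ethyl group and one hydrogen, and it is a stereocentre in each reactant and in each organic product. The one group that is changed stands directly on C4, an atom at which one bond forms and another breaks: an isobutyl group in the isobutyl member, a trifluoromethyl group in the trifluoromethyl member. Each reaction gives two products, dinitrogen and a ketene. In the ketene, C7 bears C4 and one hydrogen, and C8 is doubly bonded to both C7 and the oxygen.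

The level B3LYP-D3(BJ)/def2-SVP and the gas phase apply to every barrier here; for either member a barrier is the height above the reactant at its lowest located minimum; both kinds of energy rest on the geometries computed at B3LYP-D3(BJ)/def2-SVP, and the harmonic frequencies are computed there too; a gap is called only where it is larger than 1.0 kcal/mol; the free energies are for 298.15 K, each molecule taken as an ideal gas at 1 atm.

In electronic energy, the isobutyl member has a barrier of 41.8 kcal/mol and the trifluoromethyl member one of 44.4 kcal/mol; between the two lies a gap of 2.6 kcal/mol, the isobutyl member being the lower.

In free energy the calculation gives 38.2 kcal/mol for the isobutyl member and 38.9 kcal/mol for the trifluoromethyl member; the gap, 0.7 kcal/mol, is too close to call.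

Going from electronic energy to free energy, the barrier of the isobutyl member moves by -3.6 kcal/mol, that of the trifluoromethyl member by -5.5 kcal/mol: the gap (the trifluoromethyl member's barrier less the isobutyl member's) goes from +2.6 kcal/mol to +0.7 kcal/mol and so moves by 1.9 kcal/mol.

Across 65 counted pairs of 69 reactions in this class, a single barrier moves by a median of 5.0 kcal/mol, the gap of a pair by a median of 1.0 kcal/mol, signs left aside; eight of ten gaps stay within 1.9 kcal/mol; where the gap is called in electronic energy, in 24 pairs, the order holds in free energy in 16, turns in 1 and is too close to call in 7; the class's count takes in this pair too.

As for a further pair of this class, the gap in electronic energy carries over to free energy as it is, within 1.9 kcal/mol in eight cases of ten; the barriers themselves move at least twice as far: 5.0 kcal/mol in the median against 1.0 kcal/mol; these numbers leave aside how near the harmonic treatment comes to the truth.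

This pair's own move of the gap, 1.9 kcal/mol, lies within the 1.9 kcal/mol that covers eight cases of ten; the isobutyl member has the lower barrier in electronic energy; in free energy the two are too close to call.

How often such an estimate holds was counted on some computed cases of the class; for further cases it may hold less often.

B3LYP-D3(BJ)/def2-SVP puts the electronic barriers too high: on the same geometries ωB97M-V/def2-TZVP gives 33.7 kcal/mol for the isobutyl member and 34.0 kcal/mol for the trifluoromethyl member. By those values the two barriers are too close to rank. In free energy, by the same corrections as above, they become 30.1 kcal/mol for the isobutyl member and 28.5 kcal/mol for the trifluoromethyl member, so there the trifluoromethyl member has the lower barrier.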